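The ring in which the bonds change belongs to the transition state of the step `C/[C:6](C1OCCO1)=[S+:3]\[O-:1].O=C[CH:5]=[CH2:4]>>C[C@@:6]1(C2OCCO2)[S:3][O:1][CH2:4][C@@H:5]1C=O`, and its five atoms are C6, S3, O1, C4 and C5. Take the partners one at a time. One is built around C6, which carries a methyl group and a dioxolane ring, attached through the ring carbon between the two oxygens. C6 is double-bonded to S3, and S3 is singly bonded to O1. As drawn, S3 bears a positive formal charge and O1 a negative one, so C6, S3 and O1 make up a charge-separated unit of three atoms with its ends at C6 and O1. The other partner is a short unsaturated aldehyde: the methylene end C4 is double-bonded to C5, and C5 carries the aldehyde group.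

Which atoms meet can be read from the product. There C6 is bonded to C5 and O1 is bonded to C4, so each end of the three-atom unit has joined one carbon of the former double bond. Two bonds form, C6-C5 and O1-C4. C6-S3 drops to a single bond, and C5-C4 drops to a single bond. S3 and O1 remain joined, and neither bears a formal charge in the product as drawn. The aldehyde group stays on C5, next to C6, and the methylene carbon C4 is now bonded to oxygen. C6 holds the methyl group, the dioxolane ring, S3 and C5; C5 holds a hydrogen, the aldehyde group, C4 and C6. Both are drawn as stereocentres. In the calculation the transition state is endo, with the aldehyde's carbonyl group s-trans to the reacting C5-C4 double bond.

Energies are electronic, at B3LYP-D3(BJ)/def2-SVP; the barrier is counted from the complex of the two partners; each number in a solvent rests on single points at the gas-phase geometries and is set against the gas phase; 0.5 kcal/mol or less counts as about the same. The calculation finds a barrier of 17.5 kcal/mol in the gas phase. For acetonitrile, the conductor-like model raises the barrier by 0.1 kcal/mol; SMD lowers it by 0.4 kcal/mol: both count as about the same as in the gas phase. For toluene, the conductor-like model raises the barrier by 0.1 kcal/mol; SMD lowers it by 0.2 kcal/mol: both count as about the same as in the gas phase. In the conductor-like model the barrier comes out about the same in acetonitrile and in toluene: 0.0 kcal/mol apart. The charges are IAO charges. The labelled atoms are C6 and S3 and O1 of the three-atom unit and the methylene carbon C4 and its neighbour C5 of the aldehyde partner, and at them C6-C5 and O1-C4 form and C6-S3 and C5-C4 drop to single bonds. The labelled atoms bear 0.50 e less charge, whatever its sign, at the transition state than at the reactant end of the path. Of every 100 steps computed alike whose labelled atoms bear over 0.10 e less charge, signs aside, at the transition state, acetonitrile in the conductor-like model lowers the barrier in 31, leaves it about the same in 35 and raises it in 34: this step is one of the 35 with about the same barrier; in SMD acetonitrile leaves this step's barrier about the same. The def2-SVP basis is too small for the bonds of oxidised sulfur. With the geometries unchanged, a better level, ωB97M-V/def2-TZVP, gives this step a gas-phase barrier of 26.1 kcal/mol.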